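All that lay before the forecaster was a drawing of the step, and no energy or distance came with it. The step as drawn: `COC(=O)[C:1]1=[CH:10][C@H:8]2[C:2](=O)[O:9][C@@H:3]1[C:7](C1CC1)=[CH:5]2>>COC(=O)[c:1]1[cH:10][cH:8][cH:5][c:7](C2CC2)[cH:3]1.O=[C:2]=[O:9]`. The step drawn here, read from left to right, is a retro-Diels-Alder loss of carbon dioxide from the bicyclic adduct of a 2-pyrone and an alkyne. The reactant holds a six-membered carbon ring with two drawn double bonds. A bridge of one carbonyl carbon and one oxygen spans that ring. C2 is the carbonyl carbon and O9 the oxygen, and they link C8 to C3. The ester group stands on C1 and the cyclopropyl group on C7. C8-C2 and C3-O9 are the bonds that must break. What the drawing withholds is everything about the saddle point: how long those two bonds are there, how far they have changed, and how much energy it costs to get there.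

The forecaster reasoned that the new benzene ring and the small, stable carbon dioxide molecule would give a very large driving force. That should pull the saddle point toward the reactant side. The forecaster judged that both bonds must stretch well past their normal lengths before the ring electrons can spread, and it concluded that the transition state would be central. The forecaster reasoned that stretching C3-O9 would put positive charge on C3, next to the double bond and the donating cyclopropyl group on C7. The forecaster reasoned that stretching C8-C2 would put positive charge on C8 next to the double bond that carries the ester group (probably a mistake, since the electron pair of C8-C2 would normally stay with C8), and it thought this a far worse place for the charge. The carbon-oxygen bond should therefore be the longer of the two at the transition state, and the carbon-carbon bond should also be stretched well beyond normal. The forecaster reasoned that breaking two strong sigma bonds would keep the barrier up. It reasoned that the cyclopropyl group and the uneven breaking of the two bonds would lower the barrier somewhat.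

Each of those claims needs a measurement. Is there a single saddle point between the reactant and the products, or a resting place on the way? The path runs in one stage, and its saddle point carries a single imaginary frequency of 594i cm-1. Of the stretching of the two breaking bonds in the imaginary mode, C3-O9 makes up 52%.

What, then, are the distances? The path opens with C8-C2 measuring 1.55 Å at the reactant end of the path and arrives at C8-C2 measuring 1.78 Å at the transition state. The forecast of 2.10 Å for C8-C2 was 0.32 Å too long. The oxygen bridge needs the same check: the path opens with C3-O9 measuring 1.46 Å at the reactant end of the path and arrives at C3-O9 measuring 1.91 Å at the transition state. The forecast of 2.30 Å for C3-O9 was 0.39 Å too long.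

Distances alone leave open how far each bond has travelled. For that count, by bond order is meant the Wiberg bond order in the IAO basis, by charge the IAO charge, at B3LYP-D3(BJ)/def2-SVP. The transition state holds C8-C2 with a bond order of 0.62 at the transition state beside C3-O9 with a bond order of 0.46. C8-C2 stands at 31% of its change in bond order, and C3-O9 stands at 49% of its change in bond order. The two breaking bonds have made 40% of their change in bond order on average. The blind forecast that the transition state would be central holds: the saddle point is central. What of the remaining atoms in that structure? The computed transition state has C10-C1 with a bond order of 1.60 at the transition state, C5-C7 with a bond order of 1.66 and O9-C2 with a bond order of 1.41.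

The question the drawing could never answer comes now: how high is the pass? What follows is electronic energy at ωB97M-V/def2-TZVP on geometries from B3LYP-D3(BJ)/def2-SVP in the gas phase wherever nothing else is named, with each barrier counted from the minimum at the reactant end of the path. How far apart do the two ends of the path lie? The calculation arrives at a reaction energy in electronic energy between the minima at the two ends of the path at ωB97M-V/def2-TZVP//B3LYP-D3(BJ)/def2-SVP in the gas phase that comes to -45.8 kcal/mol. Does a surrounding medium move the barrier? Going from the gas phase to the SMD (solvation model based on density) continuum model of acetonitrile at B3LYP-D3(BJ)/def2-SVP, in electronic energy, moves the barrier, counted from the reactant at its lowest located minimum, by 0.9 kcal/mol, which counts as about the same. Going from the gas phase to the SMD (solvation model based on density) continuum model of toluene at B3LYP-D3(BJ)/def2-SVP, in electronic energy, moves the barrier, counted from the reactant at its lowest located minimum, by 0.6 kcal/mol, which counts as about the same. A careful reader will also ask what the choice of functional does to the barrier itself. The barrier in electronic energy above the minimum at the reactant end of the path in the gas phase, always with the saddle point and the minima on both sides as optimised at B3LYP-D3(BJ)/def2-SVP, comes to 15.9 kcal/mol at B3LYP-D3(BJ)/def2-SVP, 19.5 kcal/mol at PBE0-D3(BJ)/def2-SVP, 19.0 kcal/mol at ωB97X-D/6-311+G(d,p), 19.2 kcal/mol at ωB97X-D/def2-TZVP and 20.2 kcal/mol at ωB97M-V/def2-TZVP. The blind forecast of 27.0 kcal/mol for the barrier in electronic energy above the minimum at the reactant end of the path at ωB97M-V/def2-TZVP//B3LYP-D3(BJ)/def2-SVP in the gas phase was 6.8 kcal/mol too high.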